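`[CH:4]#[N+:9][NH-:3].COC[C:2]#[CH:7]`

The ring of atoms in which the bonds change holds five atoms, C2, C4, N9, N3 and C7, and the reaction as drawn is `[CH:4]#[N+:9][NH-:3].COC[C:2]#[CH:7]>>COC[c:2]1[cH:4][n:9][nH:3][cH:7]1`. The step drawn here, read from left to right, is a 1,3-dipolar cycloaddition of a nitrile imine to an alkyne. On the left stand two molecules. The nitrile imine is a chain of three heavy atoms: C4, which bears one hydrogen, is triply bonded to N9, which has a formal positive charge, and N9 is singly bonded to N3, which has a formal negative charge and bears one hydrogen. Its partner is a terminal alkyne with the triple bond C2-C7: C7 bears one hydrogen and C2 bears a methoxymethyl group. On the right stands one molecule with no formal charges, a pyrazole. Two new bonds join the two molecules: C4-C2 forms at one end of the chain and N3-C7 forms at the other. No bond is gone. C4-N9 and C2-C7, each drawn triple on the left, are ring bonds of the pyrazole, and each is a double bond in its Kekulé drawing. Throughout this class two molecules become one; both reaction energies are differences between the separate, relaxed molecules of the two sides, product side less reactant side; the level is B3LYP-D3(BJ)/def2-SVP in the gas phase, for geometries and harmonic frequencies too. For this step the calculation gives a reaction energy of -110.6 kcal/mol in electronic energy and of -103.4 kcal/mol with zero-point energy: its correction is +7.2 kcal/mol. Zero-point energy is what vibrations hold even at absolute zero; one molecule made from two has more vibrations than the two had together. Over 22,029 computed steps of every class in which two molecules become one (up to 28 non-hydrogen atoms), the middle one of the corrections is +4.5 kcal/mol; four in five stay between +3.4 kcal/mol and +5.6 kcal/mol; for a similar step of a class not counted here: add 4.5 kcal/mol to its electronic reaction energy; margin 1.1 kcal/mol. That margin comes from the classes counted, most of them cycloadditions, and holds less often outside them. In this class by itself 384 steps are counted: a median correction of +5.8 kcal/mol, with four in five from +5.3 kcal/mol to +7.0 kcal/mol; this step lies over that range. With the class known, add 5.8 kcal/mol to a further step's electronic reaction energy to get the one with zero-point energy, with a margin of 1.2 kcal/mol, as far as that range reaches from the median; neither margin says how accurate a reaction energy is at this level: each measures the spread of the correction. Here the rule by the count of molecules yields -106.1 kcal/mol and the calculation -103.4 kcal/mol: a gap of 2.7 kcal/mol, outside that rule's margin of 1.1 kcal/mol. By the class's rule the estimate is -110.6 kcal/mol plus 5.8 kcal/mol, or -104.8 kcal/mol: a gap of 1.4 kcal/mol to the computed -103.4 kcal/mol, outside that rule's margin of 1.2 kcal/mol; on this step the class's rule is the closer of the two.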